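Student: When `[CH2:4]=[N+:8](C)[N-:7]C(C)=O` meets `C=CC`, which alkene carbon ends up on N7, and what barrier belongs to each way of getting there?

Tutor: Start with the reacting atoms. In `CC(=O)[N-:7][N+:8](C)=[CH2:4]` the two reacting ends are N7, which carries the negative charge, and C4, the methylene end on the positively charged N8. In `C[CH:3]=[CH2:5]` the double bond joins C3, which bears the methyl group, to C5, the methylene end. Each reacting end of the first molecule must take one alkene carbon. That allows two pairings. In one, C4-C5 forms and N7-C3 forms, and the substituted carbon then stands at nitrogen: `CC(=O)[N-:7][N+:8](C)=[CH2:4].C[CH:3]=[CH2:5]>>CC(=O)[N:7]1[N:8](C)[CH2:4][CH2:5][C@@H:3]1C`. In the other, C4-C3 forms and N7-C5 forms, and the substituted carbon then stands at carbon: `CC(=O)[N-:7][N+:8](C)=[CH2:4].C[CH:3]=[CH2:5]>>CC(=O)[N:7]1[N:8](C)[CH2:4][C@@H:3](C)[CH2:5]1`. In both pairings C4-N8 drops to a single bond, and so does the alkene bond C3-C5.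

Each pairing also goes by two names, endo and exo, and that gives four paths. With the substituted carbon at nitrogen, the endo path leads to `CC(=O)N1[C@@H](C)CCN1C` and the exo path to `CC(=O)N1[C@H](C)CCN1C`. These are mirror images, and the hand drawn is arbitrary: the endo and exo paths each give the two enantiomers equally. With the substituted carbon at carbon, both lead to `CC(=O)N1C[C@H](C)CN1C`. Every one of these products holds a five-membered ring.

By bond order is meant the Wiberg bond order in the IAO basis, at B3LYP-D3(BJ)/def2-SVP. With that in hand, how far have the new bonds come at each transition state, and what barrier does each path show? The level is ωB97M-V/def2-TZVP//B3LYP-D3(BJ)/def2-SVP in the gas phase and the energies are given in electronic energy, unless something else is named; a barrier is counted from the separated molecules.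

Begin with the endo substituted carbon at nitrogen path: C4-C5 has covered 36% of the way to its product bond order at the transition state of the endo substituted carbon at nitrogen path, and N7-C3 has covered 26% of the way to its product bond order. The calculation gives a 12.7 kcal/mol barrier in electronic energy above the separated molecules at ωB97M-V/def2-TZVP//B3LYP-D3(BJ)/def2-SVP in the gas phase on the endo substituted carbon at nitrogen path.

Now change the pairing and keep the name endo: C4-C3 has covered 35% of the way to its product bond order at the transition state of the endo substituted carbon at carbon path, and N7-C5 has covered 28% of the way to its product bond order. This path has a 14.0 kcal/mol barrier in electronic energy above the separated molecules at ωB97M-V/def2-TZVP//B3LYP-D3(BJ)/def2-SVP in the gas phase on the endo substituted carbon at carbon path.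

Keep that pairing and turn to the name exo: C4-C3 has covered 34% of the way to its product bond order at the transition state of the exo substituted carbon at carbon path, and N7-C5 has covered 28% of the way to its product bond order. Here the computed structure comes to a 13.3 kcal/mol barrier in electronic energy above the separated molecules at ωB97M-V/def2-TZVP//B3LYP-D3(BJ)/def2-SVP in the gas phase on the exo substituted carbon at carbon path.

The fourth path remains: C4-C5 has covered 36% of the way to its product bond order at the transition state of the exo substituted carbon at nitrogen path, and N7-C3 has covered 25% of the way to its product bond order. This path shows an 11.2 kcal/mol barrier in electronic energy above the separated molecules at ωB97M-V/def2-TZVP//B3LYP-D3(BJ)/def2-SVP in the gas phase on the exo substituted carbon at nitrogen path.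

Set the two paths with the substituted carbon at nitrogen side by side: from the exo substituted carbon at nitrogen path to the endo substituted carbon at nitrogen path the barrier in electronic energy above the separated molecules at ωB97M-V/def2-TZVP//B3LYP-D3(BJ)/def2-SVP in the gas phase goes up by 1.5 kcal/mol, from 11.2 kcal/mol to 12.7 kcal/mol. In the calculation, the exo substituted carbon at nitrogen path is favoured over the endo substituted carbon at nitrogen path, of the paths computed.

What about the two pairings under one name? Among the endo paths, the barrier in electronic energy above the separated molecules at ωB97M-V/def2-TZVP//B3LYP-D3(BJ)/def2-SVP in the gas phase on the endo substituted carbon at carbon path, 14.0 kcal/mol, is higher than that on the endo substituted carbon at nitrogen path, 12.7 kcal/mol. Among the exo paths, the barrier in electronic energy above the separated molecules at ωB97M-V/def2-TZVP//B3LYP-D3(BJ)/def2-SVP in the gas phase on the exo substituted carbon at carbon path, 13.3 kcal/mol, is higher than that on the exo substituted carbon at nitrogen path, 11.2 kcal/mol.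

Where do the saddle points stand on the way from the starting molecules? The transition state is early in all four paths.

How evenly do the two new bonds form? In rising order of the synchronicity at the transition state: the exo substituted carbon at nitrogen path, 0.82, and the endo substituted carbon at nitrogen path, 0.84, about the same; the endo substituted carbon at carbon path, 0.90, and the exo substituted carbon at carbon path, 0.91, about the same.

Last come the products themselves: in rising order of the reaction energy in electronic energy between the separate, relaxed molecules of the two sides at ωB97M-V/def2-TZVP//B3LYP-D3(BJ)/def2-SVP in the gas phase: the endo substituted carbon at nitrogen path, -50.9 kcal/mol, and the exo substituted carbon at nitrogen path, -50.9 kcal/mol, about the same; the endo substituted carbon at carbon path, -49.0 kcal/mol, and the exo substituted carbon at carbon path, -49.0 kcal/mol, about the same.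

Does the reaction energy go along with the barrier here?

Among the four paths, in every pair that differs in both, the lower barrier in electronic energy above the separated molecules at ωB97M-V/def2-TZVP//B3LYP-D3(BJ)/def2-SVP in the gas phase goes with the lower reaction energy between the separate, relaxed molecules of the two sides; in one further pair the barrier differs though the reaction energy does not.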